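A: Start from the drawings. The amino member is `C/[C:4](C[C:1](=O)[OH:7])=[CH:9]\N`, the methyl member is `C/[CH:9]=[C:4](\C)C[C:1](=O)[OH:7]`. In each, a carboxylic acid hangs on a methylene group that is attached to C4, and C4 carries a methyl group and a double bond to C9.

B: And the one change?

A: The group on C9, an amino group or a methyl group. C9 is itself a reacting atom. The whole step for the amino member is `C/[C:4](C[C:1](=O)[OH:7])=[CH:9]\N>>C[C:4]1([CH:9](N)[OH:7])C[C:1]1=O`.

B: Take me through the bonds.

A: C1-C4 forms, and a cyclopropanone ring results. C9-O7 forms. C1-O7 breaks. The hydroxyl group ends on C9.

B: What would someone say from the structures alone?

A: The forecaster pictured the alkene as the nucleophile, with C4 pushing into C1. It reasoned that positive character would build on C9 until O7 arrives there. The forecaster argued that a nitrogen lone pair on C9 should strengthen C4 as a nucleophile and should steady that charge. A methyl group was expected to help only weakly. The forecaster judged that the ring closure would weigh on both members alike. The amino member was expected to have the clearly lower barrier.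

B: The convention, please.

A: Throughout, energies are given in electronic energy at ωB97M-V/def2-TZVP//B3LYP-D3(BJ)/def2-SVP in the gas phase, unless something else is named, and a barrier is counted from the minimum at the reactant end of the path. On the order of the two: the blind forecast that the amino member would have the lower barrier holds: the barrier in electronic energy above the minimum at the reactant end of the path at ωB97M-V/def2-TZVP//B3LYP-D3(BJ)/def2-SVP in the gas phase for the amino member, 73.3 kcal/mol, is lower than that for the methyl member, 83.6 kcal/mol.

B: And the size of the gap?

A: The barrier in electronic energy above the minimum at the reactant end of the path at ωB97M-V/def2-TZVP//B3LYP-D3(BJ)/def2-SVP in the gas phase of the amino member lies 10.3 kcal/mol below that of the methyl member. The blind forecast of 9.0 kcal/mol for the gap by which the amino member would lie below the other, both barriers taken in electronic energy above the minimum at the reactant end of the path at ωB97M-V/def2-TZVP//B3LYP-D3(BJ)/def2-SVP in the gas phase, came out 1.3 kcal/mol too small, which counts as a hit.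

B: Where do the two steps end?

A: At the product side, the reaction energy in electronic energy between the minima at the two ends of the path at ωB97M-V/def2-TZVP//B3LYP-D3(BJ)/def2-SVP in the gas phase for the amino member, 39.3 kcal/mol, is lower than that for the methyl member, 40.8 kcal/mol.

B: Now the transition states. What does bond order mean here?

A: In what comes next, bond orders are Wiberg bond orders in the IAO basis, at B3LYP-D3(BJ)/def2-SVP. The reacting atoms form a ring of four atoms in each member, and the transition state is central in both members.

B: C9 bears the changed group. What of C9-O7?

A: For that bond, the share of its change in bond order that C9-O7 has made at the transition state of the amino member, 44%, is smaller than that at the transition state of the methyl member, 51%.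

B: Then the carbon-carbon bond from C4.

A: There, the share of its change in bond order that C1-C4 has made at the transition state of the methyl member, 59%, is smaller than that at the transition state of the amino member, 74%. Within the amino member, at the transition state of the amino member, C9-O7 is less advanced than C1-C4, and C1-C4 is further along than C1-O7 at the transition state of the amino member.

B: And within the methyl member?

A: C9-O7 and C1-O7 are about equally far along at the transition state of the methyl member.

B: How evenly do the bonds change?

A: By the computed measure, the synchronicity at the transition state of the amino member, 0.85, is smaller than that at the transition state of the methyl member, 0.94. Beyond that, the two members are about the same in the mean share of their change in bond order that the three forming and breaking bonds have made and the share of its change in bond order that C1-O7 has made, all at the transition state.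

B: Which share at the transition state goes along with the barrier here?

A: In this pair the lower barrier in electronic energy above the minimum at the reactant end of the path at ωB97M-V/def2-TZVP//B3LYP-D3(BJ)/def2-SVP in the gas phase goes with the larger share of its change in bond order that C1-C4 has made at the transition state.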